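Look at the alkyne and the borane as drawn, since a synthetic chemist starts from the groups on the reacting atoms: `CC(C)(C)OC[C:2]#[CH:7].C1CO[BH:6]O1>>CC(C)(C)OC[C:2](=[CH2:7])[B:6]1OCCO1`. On the alkyne, C7 is the terminal carbon and carries one hydrogen and nothing else. C2 is the internal carbon and carries a methylene group. That methylene is bonded to an ether oxygen, and the oxygen carries a tert-butyl group. On the borane, B6 carries H6 and two oxygens, and those oxygens close a five-membered ring through two carbons. Nothing in the drawing bears a formal charge.

Reading across the arrow, boron ends up on C2, the carbon with the ether arm, and H6 ends up on C7, which becomes a methylene end. Two bonds form, C2-B6 and C7-H6, and one breaks, B6-H6. The triple bond C2-C7 is drawn as a double bond in the product.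

As drawn, from left to right, this step is a hydroboration of an alkyne by a free monomeric borane, boron and hydrogen adding to one side over four centres.

The saddle point and the minima on both sides were optimised at B3LYP-D3(BJ)/def2-SVP, and each other level here is a single point on those structures. A paper usually hands the reader one barrier from one level, whereas this step has six levels to read. How high is the barrier? How much energy does the step release? And how far do those two numbers differ from level to level?

What follows is electronic energy at B3LYP-D3(BJ)/def2-SVP in the gas phase, with each barrier counted from the separated molecules, wherever nothing else is named. For the barrier, the calculation finds a barrier that comes to 28.6 kcal/mol above the separated molecules, in electronic energy at B3LYP-D3(BJ)/def2-SVP in the gas phase. The step itself comes with a reaction energy that comes to -54.7 kcal/mol between the separate, relaxed molecules of the two sides, in electronic energy at B3LYP-D3(BJ)/def2-SVP in the gas phase.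

Start the single points with the B-family of names on the list of levels, B3LYP/def2-SVP, which shares its basis set with the level of the geometry. Here the step has a barrier that comes to 34.9 kcal/mol above the separated molecules, in electronic energy at B3LYP/def2-SVP//B3LYP-D3(BJ)/def2-SVP in the gas phase. Its energy change is a reaction energy that comes to -50.6 kcal/mol between the separate, relaxed molecules of the two sides, in electronic energy at B3LYP/def2-SVP//B3LYP-D3(BJ)/def2-SVP in the gas phase. Set against B3LYP-D3(BJ)/def2-SVP, B3LYP/def2-SVP//B3LYP-D3(BJ)/def2-SVP raises the barrier, counted from the separated molecules, by 6.3 kcal/mol; both barriers are in electronic energy in the gas phase.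

The next level keeps that functional and swaps the basis set. What does the step look like then? It comes with a barrier that comes to 37.0 kcal/mol above the separated molecules, in electronic energy at B3LYP/6-31G(d)//B3LYP-D3(BJ)/def2-SVP in the gas phase. Beside that stands a reaction energy that comes to -50.2 kcal/mol between the separate, relaxed molecules of the two sides, in electronic energy at B3LYP/6-31G(d)//B3LYP-D3(BJ)/def2-SVP in the gas phase. Set against B3LYP-D3(BJ)/def2-SVP, B3LYP/6-31G(d)//B3LYP-D3(BJ)/def2-SVP raises the barrier, counted from the separated molecules, by 8.4 kcal/mol; both barriers are in electronic energy in the gas phase.

Now change the functional, and take it in two basis sets, one after the other. The first of the pair has a barrier that comes to 29.5 kcal/mol above the separated molecules, in electronic energy at M06-2X/6-31G(d)//B3LYP-D3(BJ)/def2-SVP in the gas phase. With it goes a reaction energy that comes to -52.9 kcal/mol between the separate, relaxed molecules of the two sides, in electronic energy at M06-2X/6-31G(d)//B3LYP-D3(BJ)/def2-SVP in the gas phase. Set against B3LYP-D3(BJ)/def2-SVP, M06-2X/6-31G(d)//B3LYP-D3(BJ)/def2-SVP moves the barrier, counted from the separated molecules, by 0.9 kcal/mol: the two values count as about the same; both barriers are in electronic energy in the gas phase.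

The second of the pair has a barrier that comes to 31.9 kcal/mol above the separated molecules, in electronic energy at M06-2X/6-311+G(d,p)//B3LYP-D3(BJ)/def2-SVP in the gas phase. With it goes a reaction energy that comes to -50.2 kcal/mol between the separate, relaxed molecules of the two sides, in electronic energy at M06-2X/6-311+G(d,p)//B3LYP-D3(BJ)/def2-SVP in the gas phase. Set against B3LYP-D3(BJ)/def2-SVP, M06-2X/6-311+G(d,p)//B3LYP-D3(BJ)/def2-SVP raises the barrier, counted from the separated molecules, by 3.3 kcal/mol; both barriers are in electronic energy in the gas phase.

One level remains, on the basis set of the geometry again. There the step has a barrier that comes to 26.7 kcal/mol above the separated molecules, in electronic energy at ωB97X-D/def2-SVP//B3LYP-D3(BJ)/def2-SVP in the gas phase. Its energy change is a reaction energy that comes to -56.3 kcal/mol between the separate, relaxed molecules of the two sides, in electronic energy at ωB97X-D/def2-SVP//B3LYP-D3(BJ)/def2-SVP in the gas phase. Set against B3LYP-D3(BJ)/def2-SVP, ωB97X-D/def2-SVP//B3LYP-D3(BJ)/def2-SVP lowers the barrier, counted from the separated molecules, by 1.9 kcal/mol; both barriers are in electronic energy in the gas phase.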